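Let me look at what is drawn. The ketene `C[CH:4]=[C:3]=O` carries a methyl group and a hydrogen on C4, and C3 next to it is double-bonded both to C4 and to its own oxygen. The aldehyde `[O:8]=[CH:5]c1cc(F)cc(F)c1` has a hydrogen and a benzene ring on C5, and that ring bears two fluorines, each meta to C5. C5 is double-bonded to O8.

Now the other side. The product `C[C@H:4]1[C:3](=O)[O:8][C@H:5]1c1cc(F)cc(F)c1` holds a four-membered ring with one ring oxygen. So two bonds form: C4-C5 and C3-O8. C4-C3 drops to a single bond, and C5-O8 drops to a single bond. The methyl group stays on C4, the fluorinated ring stays on C5, and the second oxygen stays on C3.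

I take the saddle point of this step and the minima on both sides. All of them were optimised at B3LYP-D3(BJ)/def2-SVP. Every other level is a single point on those geometries. How high is the barrier? How far does that number differ from level to level? And what about the reaction energy?

What follows is electronic energy at B3LYP-D3(BJ)/def2-SVP in the gas phase wherever nothing else is named, with each barrier counted from the separated molecules. I begin with the level of the geometries. The calculation gives a barrier in electronic energy above the separated molecules at B3LYP-D3(BJ)/def2-SVP in the gas phase that comes to 18.8 kcal/mol. For the whole step I note a -30.7 kcal/mol reaction energy in electronic energy between the separate, relaxed molecules of the two sides at B3LYP-D3(BJ)/def2-SVP in the gas phase.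

I keep the basis set for the next level. Here I get a barrier in electronic energy above the separated molecules at B3LYP/def2-SVP//B3LYP-D3(BJ)/def2-SVP in the gas phase that comes to 24.7 kcal/mol. The step itself comes out with a -24.5 kcal/mol reaction energy in electronic energy between the separate, relaxed molecules of the two sides at B3LYP/def2-SVP//B3LYP-D3(BJ)/def2-SVP in the gas phase. Set against B3LYP-D3(BJ)/def2-SVP, B3LYP/def2-SVP//B3LYP-D3(BJ)/def2-SVP raises the barrier, counted from the separated molecules, by 5.9 kcal/mol, both in electronic energy in the gas phase.

Now I change the basis set. This single point yields a barrier in electronic energy above the separated molecules at B3LYP-D3(BJ)/def2-TZVP//B3LYP-D3(BJ)/def2-SVP in the gas phase that comes to 21.7 kcal/mol. Next to it I write a -25.0 kcal/mol reaction energy in electronic energy between the separate, relaxed molecules of the two sides at B3LYP-D3(BJ)/def2-TZVP//B3LYP-D3(BJ)/def2-SVP in the gas phase. Set against B3LYP-D3(BJ)/def2-SVP, B3LYP-D3(BJ)/def2-TZVP//B3LYP-D3(BJ)/def2-SVP raises the barrier, counted from the separated molecules, by 3.0 kcal/mol, both in electronic energy in the gas phase.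

Next I change the functional on that basis set. Computed this way, the step has a barrier in electronic energy above the separated molecules at PBE0-D3(BJ)/def2-TZVP//B3LYP-D3(BJ)/def2-SVP in the gas phase that comes to 18.8 kcal/mol. It also has a -34.8 kcal/mol reaction energy in electronic energy between the separate, relaxed molecules of the two sides at PBE0-D3(BJ)/def2-TZVP//B3LYP-D3(BJ)/def2-SVP in the gas phase. Set against B3LYP-D3(BJ)/def2-SVP, PBE0-D3(BJ)/def2-TZVP//B3LYP-D3(BJ)/def2-SVP moves the barrier, counted from the separated molecules, by 0.0 kcal/mol, which counts as about the same, both in electronic energy in the gas phase.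

One level remains, with a functional and a basis set of its own. I read a barrier in electronic energy above the separated molecules at ωB97X-D/6-311+G(d,p)//B3LYP-D3(BJ)/def2-SVP in the gas phase that comes to 25.9 kcal/mol. Beside that stands a -32.3 kcal/mol reaction energy in electronic energy between the separate, relaxed molecules of the two sides at ωB97X-D/6-311+G(d,p)//B3LYP-D3(BJ)/def2-SVP in the gas phase. Set against B3LYP-D3(BJ)/def2-SVP, ωB97X-D/6-311+G(d,p)//B3LYP-D3(BJ)/def2-SVP raises the barrier, counted from the separated molecules, by 7.1 kcal/mol, both in electronic energy in the gas phase.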